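In `CC(C)C[C:9](/[CH:8]=[CH:7]\[O:3][C:5](C)=O)=[O:1]>>CC(C)C/[C:9](=[CH:8]/[CH:7]=[O:3])[O:1][C:5](C)=O`, the bond to be made is O1-C5 and the bond to be broken is O3-C5. The step drawn here, read from left to right, is a 1,5-shift of an acyl group between the two oxygens of an enol ester of a 1,3-dicarbonyl compound. The carbon C5 keeps its methyl group and its carbonyl oxygen and changes partner, from O3 to O1. As drawn, O1-C9 drops to a single bond and C8-C7 drops to a single bond, while C9-C8 rises to a double bond and C7-O3 rises to a double bond. The branched alkyl chain on C9 takes no part in the drawn change.

How high does the path climb between the two ends? What number answers that question once the kind of energy is varied, and what number once the level is varied? And where does the step end relative to its start?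

The level here is ωB97M-V/def2-TZVP//B3LYP-D3(BJ)/def2-SVP in the gas phase and the kind of energy electronic energy, save where another is named; a barrier is measured from the reactant at its lowest located minimum. The discussion starts from the bare electronic energy, where the step has a barrier above the reactant at its lowest located minimum, in electronic energy at ωB97M-V/def2-TZVP//B3LYP-D3(BJ)/def2-SVP in the gas phase that comes to 16.9 kcal/mol. With zero-point energy included, the step shows a barrier above the reactant at its lowest located minimum, in electronic energy with zero-point energy at ωB97M-V/def2-TZVP//B3LYP-D3(BJ)/def2-SVP in the gas phase that comes to 16.6 kcal/mol. For enthalpy, the same saddle point presents a barrier above the reactant at its lowest located minimum, in enthalpy at ωB97M-V/def2-TZVP//B3LYP-D3(BJ)/def2-SVP in the gas phase that comes to 15.9 kcal/mol. Free energy comes next, and the harmonic treatment yields a barrier above the reactant at its lowest located minimum, in free energy (harmonic, 1 atm) at ωB97M-V/def2-TZVP//B3LYP-D3(BJ)/def2-SVP in the gas phase that comes to 18.4 kcal/mol.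

In the treatment of low modes after Grimme, the entropy of each vibration lies between that of a harmonic oscillator and that of a free rotor, nearer the rotor the softer the vibration, while zero-point energy and enthalpy stay harmonic. That treatment yields a barrier above the reactant at its lowest located minimum, in free energy (low modes after Grimme, 1 atm) at ωB97M-V/def2-TZVP//B3LYP-D3(BJ)/def2-SVP in the gas phase that comes to 17.8 kcal/mol. The standard state is the last setting to vary. The harmonic treatment then gives a barrier above the reactant at its lowest located minimum, in free energy (harmonic, 1 M) at ωB97M-V/def2-TZVP//B3LYP-D3(BJ)/def2-SVP in the gas phase that comes to 18.4 kcal/mol. The treatment of low modes gives a barrier above the reactant at its lowest located minimum, in free energy (low modes after Grimme, 1 M) at ωB97M-V/def2-TZVP//B3LYP-D3(BJ)/def2-SVP in the gas phase that comes to 17.8 kcal/mol.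

What of the level of theory? The structures can stay as they are while the energy is evaluated anew. On the geometries optimised at B3LYP-D3(BJ)/def2-SVP, the saddle point's and those of the minima on both sides, the barrier in electronic energy above the reactant at its lowest located minimum in the gas phase comes to 14.3 kcal/mol at B3LYP-D3(BJ)/def2-SVP, 18.6 kcal/mol at M06-2X/6-311+G(d,p), 19.2 kcal/mol at M06-2X/def2-TZVP, 17.5 kcal/mol at ωB97X-D/6-311+G(d,p) and 16.9 kcal/mol at ωB97M-V/def2-TZVP. Each of these can be set against the level of the geometries. In the first comparison, from B3LYP-D3(BJ)/def2-SVP to M06-2X/6-311+G(d,p)//B3LYP-D3(BJ)/def2-SVP the barrier, counted from the reactant at its lowest located minimum, rises by 4.3 kcal/mol; both barriers are in electronic energy in the gas phase. In the second, from B3LYP-D3(BJ)/def2-SVP to M06-2X/def2-TZVP//B3LYP-D3(BJ)/def2-SVP the barrier, counted from the reactant at its lowest located minimum, rises by 4.9 kcal/mol; both barriers are in electronic energy in the gas phase. In the third, from B3LYP-D3(BJ)/def2-SVP to ωB97X-D/6-311+G(d,p)//B3LYP-D3(BJ)/def2-SVP the barrier, counted from the reactant at its lowest located minimum, rises by 3.2 kcal/mol; both barriers are in electronic energy in the gas phase.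

Where does the step lead? It ends at `C[C:5](=O)[O:1]/[C:9](=[CH:8]\[CH:7]=[O:3])CC(C)C`, with the acyl group on O1. The path has a 1.9 kcal/mol reaction energy between the minima at the two ends of the path, in electronic energy at ωB97M-V/def2-TZVP//B3LYP-D3(BJ)/def2-SVP in the gas phase. It also has a 0.8 kcal/mol reaction energy between the minima at the two ends of the path, in electronic energy at B3LYP-D3(BJ)/def2-SVP in the gas phase.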